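On seeing `Fc1cc(F)cc(c1)-c1n(c(nc1)N([C:6]([O:9][C:8](C)([CH3:4])C)=[O:3])[C@@H](c1ccccc1)C)C>>[O:9]=[C:6](N(c1ncc(n1C)-c1cc(F)cc(F)c1)[C@H](C)c1ccccc1)[OH:3].[C:8](C)(C)=[CH2:4]`, the forecaster reasoned that O3 would pull H4 off C4 while O9-C8 broke, through one cyclic transition state. The reaction is a loss of isobutene from a tert-butyl carbamate.

Before any number, what has to be known? Three things: how high the barrier stands, how long C4-H4 is at the saddle point, and how long O3-H4 is there. The drawing settles the bookkeeping. In the reactant C6 carries O3 by a double bond and O9 by a single bond, and O9 is joined to C8. C8 bears three methyl groups, and C4 is the carbon of one of them, with H4 on it. Between the two sides O3-H4 forms, O9-C8 and C4-H4 break, C6-O3 becomes single, and C6-O9 and C8-C4 each rise to a double bond.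

What might set the height? The forecaster reasoned that the tertiary carbon C8 could carry substantial positive charge and that this would put the barrier under that of a primary or secondary alkyl ester. The forecaster thought the nitrogen on C6 would donate into the carbonyl and make O3 more basic than in a simple ester. It thought the phenylethyl group and the ring on that nitrogen would divert part of this donation, but it was mistaken about the phenylethyl group, which is joined through a saturated carbon and cannot conjugate with the nitrogen. It concluded that the barrier should sit below that of an ordinary tert-butyl ester. The forecaster assumed that in the gas phase nothing would stabilise the charge separation. It reasoned that an electronic energy should run above an activation enthalpy because a carbon-hydrogen stretch would be lost.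

And the hydrogen between C4 and O3? The forecaster expected H4 near the middle of its transfer. It reasoned that a basic O3 and a cation-like C8 with an acidified methyl hydrogen would favour a fairly even share. It pictured the O9-C8 cleavage running ahead of the hydrogen transfer and expected a stretched C4-H4 with O3-H4 the longer of the two.

What stands behind the figures that answer all this? Both geometries and energies were obtained with OrbMol v2, which is a neural network potential. The potential approximates ωB97M-V/def2-TZVPD. A small network taught on like steps at the potential's target DFT level adjusted the electronic energies and left the geometries unchanged. On the energies, the measure is gas-phase electronic energy, from the path's first minimum.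

How high, then, is the step? The calculation assigns it a 41.1 kcal/mol barrier; the blind guess of 39.0 kcal/mol for the barrier lies 2.1 kcal/mol under the calculated value. What separates the two sides? The step as drawn carries a 9.9 kcal/mol reaction energy, from start to end of the path, with the products still together as one complex. The path began from a single starting conformer.

A second measure will serve beside the lengths: the bond orders are of Wiberg's kind, by GFN2-xTB. What of the carbon-oxygen bond to C8? The calculation returns an O9-C8 distance of 1.47 Å at the start of the path, against O9-C8 at 2.17 Å at the saddle. The same bond shows O9-C8 with a bond order of 0.22. At C6 the two oxygens show C6-O3 with a bond order of 1.34 and C6-O9 with a bond order of 1.42. The carbon-carbon bond of the isobutene unit shows C8-C4 with a bond order of 1.36.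

That leaves the hydrogen itself. On the carbon side there is C4-H4 at 1.09 Å in the path's first minimum. Beside it stands C4-H4 at 1.25 Å in the transition state, and the forecast of 1.28 Å for C4-H4 is 0.03 Å longer than the calculated value. On the oxygen side the reference is O3-H4 at 0.98 Å at the path's product end. Facing that is O3-H4 at 1.39 Å at the transition state. The guess of 1.35 Å for O3-H4 is 0.04 Å shorter than the calculated value. Zero-point energy is left out of the electronic energies, and a hydrogen moves in this step.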